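`N#CC[C:8]1=[C:7](Cl)[CH2:4][C:3](=[O:2])[CH2:5]1`

A chlorine atom on C7 and a cyanomethyl group on C8 are the only substituents that the ring of `N#CC[C:8]1=[C:7](Cl)[CH2:4][C:3](=[O:2])[CH2:5]1` carries besides its carbonyl oxygen. That ring has five members, C3, C4, C7, C8 and C5 in that order around it, with O2 doubly bonded to C3 and a double bond between C7 and C8. C4 and C5 are methylene carbons, each with two hydrogens and no other group, and they flank the carbonyl carbon C3 on its two sides. The cyano group stands one carbon away from the ring: a methylene links it to C8, so its nitrile carbon is bonded to no atom of the ring. The step as drawn is `N#CC[C:8]1=[C:7](Cl)[CH2:4][C:3](=[O:2])[CH2:5]1>>N#CC[C:8]([C:7](Cl)=[CH2:4])=[CH2:5].[C-:3]#[O+:2]`.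

As drawn, from left to right, this step is a cheletropic loss of carbon monoxide from a cyclic ketone to a diene.

Two bonds break, C4-C3 and C5-C3, and these are the two bonds that tie the carbonyl carbon into the ring. With both broken, C3 and O2 leave as the separate molecule `[C-:3]#[O+:2]`, carbon monoxide, and C4, C7, C8 and C5 remain as the open chain of the diene `[CH2:4]=[C:7](Cl)[C:8](=[CH2:5])CC#N`. C4-C7 rises to a double bond. C8-C5 rises to a double bond. C7-C8 drops to a single bond. The link between C3 and O2, a double bond in the ketone, is drawn as a triple bond in carbon monoxide, with a formal negative charge on C3 and a formal positive charge on O2. No new bond joins atoms that were unbonded in the reactant: every other change is a change of order between neighbours. C4 and C5 become the two methylene ends of the diene, each still with its two hydrogens. The chlorine stays on C7, an inner carbon of the diene, next to the methylene end C4. The cyanomethyl group stays on C8, the other inner carbon, next to the methylene end C5. The two breaking bonds differ as drawn in their neighbours: C4 is bonded to the chlorine-bearing C7, and C5 to the cyanomethyl-bearing C8.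

At B3LYP-D3(BJ)/def2-SVP in the gas phase: electronic energies, counted from the minimum at the reactant end of the path; a bond's progress is the share made of its change in Wiberg bond order between the path's two ends. This step's barrier is 54.7 kcal/mol and its reaction energy +29.1 kcal/mol. At the saddle point C4-C3 measures 2.12 Å (bond order 0.41) and C5-C3 measures 2.11 Å (bond order 0.41). On the mean the two breaking bonds have come 57% of their way at the saddle point; the 333 steps of its class computed alike show a median of 58%, eight of ten between 56% and 60%: this step lies at the lower edge of that span, within a point of its end. Cut in two at their median reaction energy, +28.4 kcal/mol, these steps stand so: the less uphill half has its saddle points at a median of 57%, the other half at 58%: within a point of each other: in this class the two halves do not part; this step is of the more uphill half. Three classes, computed alike and ordered by their median reaction energies, each with that median and, behind it, the median of how far the bonds have come at its saddle points: a 1,3-dipolar cycloaddition of a sulfine (a thiocarbonyl oxide) to an alkyne, 405 steps: -57.5 kcal/mol, 30%; a transfer of two hydrogens from formic acid to a carbonyl group, drawn as one step, 66 steps: -17.7 kcal/mol, 42%; this step's class, 333 steps: +28.4 kcal/mol, 58%. In this step's class the bonds have come within 2 points of the class's median in eight of ten or more of the steps: so much to allow for on a next step of the class. With the geometries unchanged, a better level, ωB97M-V/def2-TZVP, gives this step a reaction energy of +24.6 kcal/mol. At ωB97M-V/def2-TZVP the median reaction energy for this step's class would be about +24 kcal/mol in place of +28.4 kcal/mol. At ωB97M-V/def2-TZVP the median reaction energy for the 1,3-dipolar cycloaddition of a sulfine to an alkyne would be about -50 kcal/mol in place of -57.5 kcal/mol.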